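Which new bond is the longer one at the saddle point?

I start with the drawing: `c1c(C(=O)/[CH:7]=[CH:3]/CCc2ccccc2)ccc(c1)O.[CH:6]1=[CH:8][CH:2]=[CH:5]C1.C1C(NC(Nc2cc(C(F)(F)F)cc(c2)C(F)(F)F)=S)CCCC1>>c1(ccc(cc1)C([C@H:7]1[C@H:6]2[CH:8]=[CH:2][C@@H:5]([C@@H:3]1CCc1ccccc1)C2)=O)O.c1(cc(C(F)(F)F)cc(NC(=S)NC2CCCCC2)c1)C(F)(F)F`.

In kind, the step is a Diels-Alder reaction of an unsaturated carbonyl compound with a thiourea beside it.

I read the reacting atoms one partner at a time. In the substrate, C3 and C7 are the two alkene carbons. C7 carries the carbonyl group, and that carbonyl carbon bears a hydroxyphenyl ring. C3 carries a two-carbon chain that ends in a phenyl ring. So the two alkene carbons carry different groups.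

The cyclopentadiene is a five-membered ring. Its alkene carbons run C5, C2, C8, C6, and one methylene carbon links C5 and C6. The aryl cyclohexyl thiourea stands on both sides of the arrow, unchanged.

Now I list the changes. C3-C5 forms, and C7-C6 forms. C7-C3 becomes a single bond. C5-C2 drops to a single bond. C8-C6 becomes a single bond. C2-C8 becomes a double bond. The origin of energies and geometries is OrbMol v2, a neural network potential. The potential approximates ωB97M-V with def2-TZVPD. A small network trained on like steps at the potential's target DFT level corrected both geometries and energies.

I turn to the transition state. Do the new bonds at C3 and C7 match in length there? C7-C6 in the transition state, 2.49 Å, is longer than C3-C5, 2.01 Å. I set the product beside that picture. It has C3-C5 measuring 1.56 Å at the end of the path and a C7-C6 distance of 1.58 Å at the path's product end.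

Next I want the bond orders. For these, the bond orders are Wiberg values, computed with GFN2-xTB. I take the new bonds at the transition state, which show a bond order of 0.44 for C3-C5 at the saddle point and a bond order of 0.18 for C7-C6. What about the alkene bond of the substrate? It has a bond order of 1.39 for C7-C3. And the bonds of the diene? I find a bond order of 1.40 for C5-C2 and a bond order of 1.54 for C8-C6. The central bond of the diene has a bond order of 1.38 for C2-C8.

Now I ask how high the step is. For the energies, the zero is the reactant-side minimum, with gas-phase electronic energy; in that minimum the molecules form a single complex. This step has a 15.4 kcal/mol barrier. The barrier is counted from one arrangement and conformer of the partners, and a lower one may exist.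

One question remains: what about the product side? The calculation assigns this step an energy change of -21.8 kcal/mol, from the first minimum to the last, where the products lie together as one complex. Not drawn is a hydrogen bond at all three points, from a hydrogen on nitrogen of the aryl cyclohexyl thiourea to a carbonyl oxygen. The carbonyl group on the alkene lies under the diene (endo), and the other approach is not told here.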